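At the reactant end of the path stands `C1C[C:9](=[N:4][OH:7])C1`, with every bond as drawn. A four-membered carbon ring carries C9, which is doubly bonded to N4. N4 is singly bonded to O7, and O7 holds the hydrogen H7.

At the other end stands `C1C[C+:9]([NH:4][O-:7])C1`. There the former H7 sits on N4, O7 is drawn with a negative charge and C9 with a positive one. Reading one drawing against the other gives the list of changes. N4-H7 forms. O7-H7 breaks. N4-C9 drops to a single bond in the drawing.

The hydrogen moves from one atom to that atom's direct neighbour. The reacting atoms N4, O7 and H7 therefore make up a ring of three atoms at the transition state.

What is open? Where do the two bonds to H7 stand near the start of the stretch in which the bonds change, and what is the energy there? Where on that stretch does the transition state lie? How high is the barrier? Does the transfer pass through any resting place on the way?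

Two conventions come before any answer. For the energies, energies are given in electronic energy at B3LYP-D3(BJ)/def2-SVP in the gas phase, unless something else is named, and a barrier is counted from the minimum at the reactant end of the path. For the bonds, the bond orders are of Wiberg's kind, in the IAO basis.

The place to look at now is H7 and its distances to O7 and to N4. The calculation gives a point near the start: 12% into the stretch of the path in which the bonds change, the electronic energy at B3LYP-D3(BJ)/def2-SVP in the gas phase stands at 20.5 kcal/mol above the minimum at the reactant end of the path; N4-H7 is 1.48 Å long (bond order 0.07), O7-H7 is 0.98 Å long (0.77).

Next comes the question of how the path is built, whether there is a stop between the two ends. According to the calculation, the path runs in one stage.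

How far along does each of the two bonds to H7 reach the middle of its own change? The calculation finds that O7-H7 reaches half of its change at 55% of the stretch of the path in which the bonds change, and that N4-H7 reaches half of its change at 61% of that stretch.

Now the top of the path, and again the same two distances from H7 are what to watch. The calculation locates it as follows: the transition state lies at 73% of that stretch. At that place, 73% into the stretch of the path in which the bonds change, the electronic energy at B3LYP-D3(BJ)/def2-SVP in the gas phase stands at 55.8 kcal/mol above the minimum at the reactant end of the path; N4-H7 is 1.12 Å long (bond order 0.55), O7-H7 is 1.30 Å long (0.27).

How is this position to be named? Judged by how far the bond changes have come, the transition state is late.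

What remains is the height of the climb. From the geometries of the path itself the calculation gives a barrier of 55.8 kcal/mol in electronic energy above the minimum at the reactant end of the path at B3LYP-D3(BJ)/def2-SVP in the gas phase. With energies taken anew on the same geometries, the calculation gives a barrier of 57.6 kcal/mol in electronic energy above the minimum at the reactant end of the path at ωB97M-V/def2-TZVP//B3LYP-D3(BJ)/def2-SVP in the gas phase.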